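`C[C:4](/[CH:5]=[N:8]/c1ccc([N+](=O)[O-])cc1)=[N+:9]=[N-:1]`

A methyl group sits on C4 and a phenyl ring bearing a nitro group para to N8 sits on N8 in the reaction `C[C:4](/[CH:5]=[N:8]/c1ccc([N+](=O)[O-])cc1)=[N+:9]=[N-:1]>>C[c:4]1[cH:5][n:8](-c2ccc([N+](=O)[O-])cc2)[n:1][n:9]1`. The step drawn here, read from left to right, is a ring closure of an alpha-diazoimine to a 1,2,3-triazole.

The left side is an open chain. C4 is the diazo carbon: besides the methyl group it bears C5, and it is double-bonded to N9, which is double-bonded in turn to the terminal nitrogen N1. N9 carries a formal positive charge and N1 a formal negative charge. C5 carries one hydrogen and is double-bonded to N8, the imine nitrogen. In this molecule N8 has two neighbours, C5 and a carbon of the phenyl ring, while N1 has the single neighbour N9. The right side is also one molecule, an isomer of the left side. The product holds a five-membered ring of three nitrogen atoms and two carbon atoms. The new bond is N8-N1, which forms between the imine nitrogen and the terminal diazo nitrogen and closes the ring; no connection between atoms is gone. In a Kekulé drawing of the product, C5-C4 rises to a double bond, and N8-C5 and C4-N9 each drop to a single bond. N8 has three neighbours on this side: C5, N1 and the phenyl carbon. The formal charges drawn on N9 and N1 are absent from the product.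

Reaction energies are differences between the minima at the two ends of the path; all energies are electronic energies in the gas phase; the two levels differ in how the energy is computed, not in the structures: the geometries are those of B3LYP-D3(BJ)/def2-SVP. This step's reaction energy is -21.2 kcal/mol at M06-2X/def2-TZVP and -23.7 kcal/mol at ωB97M-V/def2-TZVP; the shift is -2.5 kcal/mol. Among the 38 steps counted for this class, the median shift is -2.5 kcal/mol, with eight of ten between -2.6 kcal/mol and -2.3 kcal/mol; among those counted, this step lies inside that span. As to a further step of the class, the estimate of the reaction energy at ωB97M-V/def2-TZVP is the value at M06-2X/def2-TZVP less 2.5 kcal/mol, give or take 0.2 kcal/mol, as far as that span reaches from the median; it is the shift's spread that the margin measures: how near either level comes to the true value is another matter. On this step -21.2 kcal/mol less 2.5 kcal/mol gives -23.7 kcal/mol, which is the value computed at ωB97M-V/def2-TZVP to the tenth.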